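The bonds to make and break can be read off `COC(=O)[c:9]1oc(=O)[cH:5][cH:4][cH:8]1.CC(=O)[C:6]#[CH:1]>>COC(=O)[C@:9]12OC(=O)[C@H:5]([CH:4]=[CH:8]1)[CH:1]=[C:6]2C(C)=O`: C5-C1 and C9-C6 form, and no bond breaks outright. As drawn, from left to right, this step is a Diels-Alder reaction of a 2-pyrone with an alkyne. The pyrone, `COC(=O)[c:9]1[cH:8][cH:4][cH:5]c(=O)o1`, is a six-membered ring with one ring oxygen and a lactone carbonyl beside that oxygen. Walking round the ring, the atoms run C9, the ring oxygen, the lactone carbon, C5, C4, C8, and back to C9. The diene as drawn runs from C5 through C4 and C8 to C9, and C5 and C9 are its two reacting ends. C9 bears the methyl ester group and the ring oxygen, and it has no hydrogen. C5 bears a hydrogen and is bonded to the lactone carbon. C4 and C8 sit between them, each with one hydrogen.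

The partner, `[CH:1]#[C:6]C(C)=O`, is a terminal alkyne with a methyl ketone on it. C1 is the alkyne carbon that bears a hydrogen, and C6 is the alkyne carbon that bears the acetyl group. The labels pair C5 with C1 and C9 with C6. So the carbon with the ester group becomes bonded to the carbon with the acetyl group.

Four more bonds change their order as drawn. C5-C4 drops to a single bond, and C8-C9 drops to a single bond. C4-C8 rises to a double bond. The triple bond C1-C6 ends as a double bond.

The product, `COC(=O)[C@:9]12[CH:8]=[CH:4][C@H:5]([CH:1]=[C:6]1C(C)=O)C(=O)O2`, is a bridged bicyclic lactone. C9 and C5 are its bridgeheads, joined by three bridges of two atoms each: the ring oxygen with the lactone carbon, C8 with C4, and C6 with C1. C9 now has four single bonds, to the ester carbon, the ring oxygen, C8 and C6. C5 has four single bonds too, to its hydrogen, the lactone carbon, C4 and C1. The acetyl group stays on C6, which is now an alkene carbon next to the bridgehead C9, and C1 keeps its hydrogen.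

Counted from the complex of the two partners, the energies are electronic, at B3LYP-D3(BJ)/def2-SVP in the gas phase; how far a bond has come is measured by the share made of its change in Wiberg bond order from end to end of the path. 22.5 kcal/mol up to the saddle point, -28.8 kcal/mol from end to end of the path. At the saddle point C5-C1 measures 2.04 Å (bond order 0.44) and C9-C6 measures 2.41 Å (bond order 0.24). The 234 steps of its class, computed alike, have a median of 33% for how far the two forming bonds have come at the saddle point, and eight of ten lie between 31% and 35%; here it is 34% on the mean: this step lies at the upper edge of that span, within a point of its end. Cut in two at their median reaction energy, -32.0 kcal/mol, these steps part so: the more downhill half has its saddle points at a median of 32%, the other half at 34%: in this class the bonds have come less far at the saddle points of the more downhill steps; this step is of the less downhill half. Taken class by class, 159 classes computed alike: the classes' saddle points lie at a median of 26% in the third with the most downhill median reaction energies (-108.0 kcal/mol to -34.6 kcal/mol), 39% in the middle third, 51% in the third at the uphill end (-9.5 kcal/mol to +38.3 kcal/mol); this step's class, at -32.0 kcal/mol, belongs to the middle third; for related steps textbooks know this direction, the more downhill the earlier the saddle point, as the Hammond postulate. On a next step of this step's class allow for 2 points to either side of the class's median: eight of ten or more of its steps lie within that; less far the more downhill that next step is.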